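In the reaction `[H]/N=C(\N)[N:6](C)[CH2:3][CH2:4]C>>[H]/N=C(N)/[N+:6](C)=[C-:3]/[H].C[CH3:4]`, C4-H3 has to form, and C3-H3 and C3-C4 have to break. The steps classed with this one are steps that start from one molecule, taken from two public data sets and computed anew; they share one pattern of bonds with it: a carbon-hydrogen bond forms, a carbon-carbon bond breaks, a carbon-hydrogen bond breaks and a carbon-nitrogen single bond becomes a double bond. Membership goes by the changing bonds and by which of them share an atom, not by what else the molecule bears; the largest member has 10 non-hydrogen atoms. The reactant is one neutral molecule, a guanidine whose central carbon bears an imine nitrogen with one hydrogen, an amino group and the tertiary nitrogen N6. Of the guanidine unit, N6 alone carries a label. N6 also bears a methyl group and a propyl chain, and that chain holds the reacting carbons. C3 is the methylene carbon bonded to N6, and its two hydrogens are H3 and one other. C4 is the neighbouring methylene carbon, which bears two hydrogens and the terminal methyl group. In one step, C3-H3 breaks, C3-C4 breaks and C4-H3 forms, which cuts the chain and gives H3 a new partner in C4. At the saddle point C3, C4 and H3 form a three-membered ring, and N6 lies outside it. C3-N6 rises to a double bond. In the product that contains it, C3 bears one hydrogen and a formal negative charge, and N6 bears a formal positive charge. The other product is ethane, with C4 as one of its two methyl carbons and H3 among the hydrogens on C4. Measured from the minimum at the reactant end of the path, the two barriers share one level, B3LYP-D3(BJ)/def2-SVP, which also gave geometries and harmonic frequencies; the gas counts as ideal, 1 atm, 298.15 K; in this class one molecule passes through the saddle point. To the electronic barrier are added the changes in zero-point energy and thermal enthalpy and the entropy term, which is minus the temperature times the change in entropy. In electronic energy the barrier is 73.8 kcal/mol, in free energy 67.9 kcal/mol: this step's correction comes to -5.9 kcal/mol. By itself the entropy term is -1.4 kcal/mol: on one molecule's way to the saddle point, translation and nearly all rotation stay as they were. In the 89 steps counted for this class the median correction is -5.5 kcal/mol, four in five from -6.4 kcal/mol to -4.3 kcal/mol; this step's correction lies inside that range. To estimate a further step of this class, take 5.5 kcal/mol off its electronic barrier and expect to be within 1.2 kcal/mol, as for at least four in five counted steps. What the median correction gives here, 68.3 kcal/mol, misses the computed 67.9 kcal/mol by 0.4 kcal/mol: inside the margin.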